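Here is the step: `[NH:6]=[CH2:7].CN(N)[C:2](O)([OH:4])[CH2:5]C>>CN(N)[C:2](O)=[O:4].C[CH2:5][CH2:7][NH2:6]`.

I have to make C7-C5 and N6-H4. I have to break C5-C2 and H4-O4. C2-O4 rises to a double bond. C7-N6 drops to a single bond. That is my whole list.

Now the partners. One is `[CH2:7]=[NH:6]`, with C7 doubly bonded to N6. The other is `C[CH2:5][C:2](O)([OH:4])N(C)N`. Its C2 carries two hydroxyl groups, a nitrogen and an ethyl group, attached through C5. H4 sits on O4. So the ethyl group moves from C2 to C7, and H4 moves from O4 to N6. The right side holds `CN(N)C(=O)O` and `CCCN`.

I count the atoms that take part: C5, C7, N6, H4, O4, C2. At the saddle point they form a ring of six atoms.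

I settle on that saddle point. It and the minima on both sides were optimised at B3LYP-D3(BJ)/def2-SVP in the gas phase. Every other level here is a single point on those geometries.

What is still open? How high is the barrier at each level? What does the dispersion term do to it? What does going to ωB97M-V/def2-TZVP do to it?

One thing to fix now: unless something else is named, an energy here is an electronic energy at B3LYP-D3(BJ)/def2-SVP in the gas phase, and a barrier is counted from the separated molecules.

I take the shifts ahead of the barriers. I start with the dispersion term. At B3LYP-D3(BJ)/def2-SVP, in electronic energy, the D3(BJ) dispersion term lowers the barrier, counted from the separated molecules, by 7.0 kcal/mol. Now the step to a different level altogether. Going from B3LYP-D3(BJ)/def2-SVP to ωB97M-V/def2-TZVP//B3LYP-D3(BJ)/def2-SVP, in electronic energy in the gas phase, raises the barrier, counted from the separated molecules, by 10.9 kcal/mol.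

Now the barriers, in that same order of levels. The calculation gives a barrier in electronic energy above the separated molecules at B3LYP-D3(BJ)/def2-SVP in the gas phase that comes to 47.2 kcal/mol. Next comes a barrier in electronic energy above the separated molecules at B3LYP/def2-SVP//B3LYP-D3(BJ)/def2-SVP in the gas phase that comes to 54.2 kcal/mol. The third level brings a barrier in electronic energy above the separated molecules at ωB97M-V/def2-TZVP//B3LYP-D3(BJ)/def2-SVP in the gas phase that comes to 58.1 kcal/mol.

One question remains: what separates the two sides of the reaction once the molecules are apart and relaxed? I take the levels in the same order again. I start with a -31.9 kcal/mol reaction energy in electronic energy between the separate, relaxed molecules of the two sides at B3LYP-D3(BJ)/def2-SVP in the gas phase. Next I have a -34.3 kcal/mol reaction energy in electronic energy between the separate, relaxed molecules of the two sides at B3LYP/def2-SVP//B3LYP-D3(BJ)/def2-SVP in the gas phase. The third entry is a -28.5 kcal/mol reaction energy in electronic energy between the separate, relaxed molecules of the two sides at ωB97M-V/def2-TZVP//B3LYP-D3(BJ)/def2-SVP in the gas phase.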